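`CC(C)C[C:3]#[C:1][CH2:8][O:4][C:5](C)=[CH2:9]`

Six reacting atoms form the ring at the saddle point of this step: C3, C1, C8, O4, C5 and C9. The step as drawn, with those atoms numbered, is `CC(C)C[C:3]#[C:1][CH2:8][O:4][C:5](C)=[CH2:9]>>CC(C)C[C:3]([CH2:9][C:5](C)=[O:4])=[C:1]=[CH2:8]`. The step drawn here, read from left to right, is a propargyl Claisen-type [3,3]-sigmatropic rearrangement to an allene.

Read the starting material from the alkyne end. C3 carries the branched alkyl chain and is triple-bonded to C1. C1 carries the methylene carbon C8, C8 is bonded to O4, and O4 is bonded to C5. C5 carries a methyl group and is double-bonded to the methylene end C9. Now push the arrows around the ring. C9-C3 is the new bond, and it ties the methylene end of the alkene to the alkyne carbon that holds the chain. O4-C8 breaks. C5-O4 rises to a double bond, C9-C5 drops to a single bond, and C8-C1 rises to a double bond. C1-C3, a triple bond in the starting material, is a double bond in the product. What comes out is a ketone and an allene in one molecule: C9 links the carbonyl carbon C5 to C3, and C3, C1 and C8 make up the allene.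

Anyone planning to use this step wants plain answers. How high is the barrier? What is the energy change between the two ends? And how far do those two numbers differ from one level of theory to another?

The structures of the saddle point and of the minima on both sides were optimised at B3LYP-D3(BJ)/def2-SVP, and every other level here is a single point on those structures. Unless something else is named, barriers are counted from the minimum at the reactant end of the path and given in electronic energy, in the gas phase, at B3LYP-D3(BJ)/def2-SVP. For this step the calculation gives a barrier of 25.0 kcal/mol in electronic energy above the minimum at the reactant end of the path at B3LYP-D3(BJ)/def2-SVP in the gas phase. The step as a whole has a reaction energy of -23.8 kcal/mol in electronic energy between the minima at the two ends of the path at B3LYP-D3(BJ)/def2-SVP in the gas phase.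

Now the single points, one after another. On the same structures, the step meets a barrier of 26.2 kcal/mol in electronic energy above the minimum at the reactant end of the path at B3LYP/6-31G(d)//B3LYP-D3(BJ)/def2-SVP in the gas phase. Its energy change from end to end is a reaction energy of -22.7 kcal/mol in electronic energy between the minima at the two ends of the path at B3LYP/6-31G(d)//B3LYP-D3(BJ)/def2-SVP in the gas phase. With B3LYP-D3(BJ)/def2-SVP as the reference, B3LYP/6-31G(d)//B3LYP-D3(BJ)/def2-SVP gives a barrier, counted from the minimum at the reactant end of the path, that is 1.2 kcal/mol higher, in electronic energy in the gas phase.

The next single point keeps that basis set and changes the functional. Here the step meets a barrier of 30.1 kcal/mol in electronic energy above the minimum at the reactant end of the path at M06-2X/6-31G(d)//B3LYP-D3(BJ)/def2-SVP in the gas phase. From end to end it has a reaction energy of -20.8 kcal/mol in electronic energy between the minima at the two ends of the path at M06-2X/6-31G(d)//B3LYP-D3(BJ)/def2-SVP in the gas phase. With B3LYP-D3(BJ)/def2-SVP as the reference, M06-2X/6-31G(d)//B3LYP-D3(BJ)/def2-SVP gives a barrier, counted from the minimum at the reactant end of the path, that is 5.1 kcal/mol higher, in electronic energy in the gas phase.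

The last single point has a functional and a basis set of its own. The saddle point now stands at a barrier of 29.4 kcal/mol in electronic energy above the minimum at the reactant end of the path at ωB97M-V/def2-TZVP//B3LYP-D3(BJ)/def2-SVP in the gas phase. The two ends of the step are separated by a reaction energy of -23.2 kcal/mol in electronic energy between the minima at the two ends of the path at ωB97M-V/def2-TZVP//B3LYP-D3(BJ)/def2-SVP in the gas phase. With B3LYP-D3(BJ)/def2-SVP as the reference, ωB97M-V/def2-TZVP//B3LYP-D3(BJ)/def2-SVP gives a barrier, counted from the minimum at the reactant end of the path, that is 4.4 kcal/mol higher, in electronic energy in the gas phase.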